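Which groups sit on the reacting atoms can be read off the reaction as drawn: `CCOC(=O)C[N+:8]([B-:2](F)(F)[CH2:9][CH:1]=[CH2:5])=[CH2:7]>>CCOC(=O)C[N:8]([B:2](F)F)[CH2:7][CH2:5][CH:1]=[CH2:9]`.

As drawn, from left to right, this step is a transfer of the allyl group from boron to the imine carbon within the adduct of an allylborane with an imine, over a ring of six, giving an aminoborane.

What surrounds boron and nitrogen in the reactant? B2 has a formal negative charge and bears two fluorines and the allyl group, which is tied to it through C9 and has C1 in the middle and C5 as its methylene end. N8 has a formal positive charge. It is bonded to B2, doubly to C7, a methylene end, and singly to a methylene group that carries the ethyl ester group.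

Which bonds change among the carbons? C5-C7 forms, joining the two methylene ends. C5-C1 drops to a single bond, C1-C9 rises to a double bond, and N8-C7 drops to a single bond.

What changes at boron? C9-B2 breaks, and B2 has two fluorines and N8 as its partners in the product. Neither B2 nor N8 has a formal charge there.

What hangs on N8 in the product? Beside B2 and the ester-bearing methylene group stands a chain of four carbons, C7, C5, C1 and C9, ending in the C1-C9 double bond.

Nothing was optimised in a solvent model: the gas-phase geometries are kept, and the energy in such a model is computed on them as they are; all barriers rest on electronic energies from B3LYP-D3(BJ)/def2-SVP; the zero of every barrier is the reactant at its lowest located minimum. For this step the calculation gives a barrier of 10.4 kcal/mol in the gas phase and of 10.9 kcal/mol in a conductor-like polarizable continuum model of toluene; that makes a shift of +0.5 kcal/mol. Among the steps counted for the class, 81 in all, the same change of medium shifts the barrier by +1.2 kcal/mol in the median, and by +0.5 kcal/mol to +1.8 kcal/mol in eight of ten; this step is one of the counted; it lies at the lower edge of that span. As for a further step of this class, the barrier in the conductor-like model of toluene is estimated as the one in the gas phase plus 1.2 kcal/mol, in most cases within 0.7 kcal/mol, the span's greatest distance from the median; the margin tells how well the one medium's barrier can stand in for the other's, nothing on the continuum model's accuracy; with 0.7 kcal/mol of margin on 1.2 kcal/mol, eight cases of ten share the sign of the shift, while its size runs from +0.5 kcal/mol to +1.8 kcal/mol. Taking this step as the case, 10.4 kcal/mol plus 1.2 kcal/mol is 11.6 kcal/mol, beside 10.9 kcal/mol computed in the conductor-like model of toluene; the two lie 0.7 kcal/mol apart, inside the margin; the barrier in the gas phase, left as it is, lies 0.5 kcal/mol from the value computed in the conductor-like model of toluene: nearer than the rule's estimate.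

How often such an estimate holds was counted on some computed cases of the class; for further cases it may hold less often.

This step's numbers are for its boat transition state.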